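Which bonds have to be made and broken, and between which labelled atoms, in `Fc1c(F)c(F)c(N2CC[C:8](=[O+:3][O-:4])CC2)c(F)c1F>>Fc1c(F)c(F)c(N2CC[C:8]3(CC2)[O:4][O:3]3)c(F)c1F`? As drawn, from left to right, this step is a closure of a carbonyl oxide to a dioxirane. Start on the left, with the reactant. You have a six-membered piperidine ring, and its nitrogen carries a pentafluorophenyl group. Along each side of that ring, two methylene groups link the nitrogen to C8. C8 has three neighbours: the two ring methylene groups and O3, which is joined to it by a double bond. O3 carries a formal positive charge. Its other partner is O4, a terminal oxygen with a formal negative charge. Now what do you find on the right? The product is a dioxirane, with C8, O3 and O4 making up a three-membered ring and neither oxygen carrying a formal charge. C8 is the one atom shared by the piperidine ring and this new ring, which makes it a spiro centre. Which bond is new? C8-O4 forms, and it joins the terminal oxygen to the carbon. Which bond is gone? In the drawing, no pair of labelled atoms loses its connection, but C8-O3 drops to a single bond. What else sits at the reacting atoms? C8 bears no hydrogen on either side of the arrow, and on the right it has four single bonds, two to oxygen and two to the ring methylene groups. O3 and O4 have no substituent of their own on either side. By reaction energy is meant the difference between the reactant and the product, each at its lowest located minimum; the geometries come from B3LYP-D3(BJ)/def2-SVP and stay the same at both levels; electronic energies in the gas phase are used throughout. From B3LYP-D3(BJ)/def2-SVP to B3LYP-D3(BJ)/def2-TZVP this step's reaction energy goes from -21.2 kcal/mol to -19.2 kcal/mol: the reaction energy shifts by +2.0 kcal/mol. Within the class, over 32 counted steps, the median shift is +2.0 kcal/mol, with eight of ten between +1.1 kcal/mol and +2.6 kcal/mol; this step, one of those counted, lies inside that span. Given a further step of the class, the reaction energy at B3LYP-D3(BJ)/def2-TZVP is estimated as the one at B3LYP-D3(BJ)/def2-SVP plus 2.0 kcal/mol, allowing 0.9 kcal/mol, that span's farthest reach from its median; what the margin covers is the shift's spread among the counted steps, not the error of either level. Worked on this step, -21.2 kcal/mol plus 2.0 kcal/mol makes -19.2 kcal/mol: the value at B3LYP-D3(BJ)/def2-TZVP, to the tenth; if the 2.0 kcal/mol is left out, the gap comes to 2.0 kcal/mol.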